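In `COC(=O)[C:6]1=[CH:3][C@H:7]2C[C@@H](C(N)=O)[C@@H:8]1[O:4][C:5]2=O>>COC(=O)[C:6]1=[CH:8][C@H](C(N)=O)C[CH:7]=[CH:3]1.O=[C:5]=[O:4]`, C7-C5 and C8-O4 break, and no bond forms between atoms that were apart. Note to self on the reactant: it has a six-membered carbon ring that runs C6, C3, C7, a methylene carbon, a carbon bearing the carboxamide group, C8, and back to C6. C6 and C3 share the ring's double bond, with the methyl ester group on C6 and one hydrogen on C3. C7 and C8 are also linked across the ring by a two-atom lactone unit: the carbonyl carbon C5 is attached to C7, and the ring oxygen O4 is attached to C8. C7 has the methylene carbon as a neighbour, C8 has the carboxamide-bearing carbon, and each of C7 and C8 bears one hydrogen. O4 and C5 leave with the carbonyl oxygen as carbon dioxide, and O4-C5 rises to a double bond. Left behind is a six-membered carbon ring with two double bonds: C7-C3 rises to a double bond, C6-C8 rises to a double bond, and C3-C6 drops to a single bond between them. C7 and C8 end as the outer alkene carbons of this diene, each with its one hydrogen, and C3 and C6 are the inner pair.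

The numbers of 57 reactions of our own computing, each, as drawn, a retro-Diels-Alder loss of carbon dioxide from the bicyclic adduct of a 2-pyrone and an alkene, stand together on a card (a summary in numbers, counted over reactions of one class) of this reaction's class; all of them start from the adduct of 2-pyrone, methyl 2-pyrone-3-carboxylate or methyl 2-pyrone-5-carboxylate, and a monosubstituted alkene. Electronic energies throughout, at ωB97M-V/def2-TZVP//B3LYP-D3(BJ)/def2-SVP in the gas phase; barriers are measured from the minimum at the reactant end of the path. 38.5 kcal/mol is the card's median barrier, and 35.9 kcal/mol to 39.8 kcal/mol holds eight of ten of its barriers. The card's test on itself: each member is left out in turn and given the median of the others; the mean absolute error is 1.1 kcal/mol, and 81% of the estimates lie within two kcal/mol. The other members' median gives this reaction 38.4 kcal/mol. The barrier that the calculation finds for this reaction is 39.7 kcal/mol. That lies at the upper edge of the span of the card's middle eight tenths, within 0.1 kcal/mol of that end. The estimate stands 1.3 kcal/mol too low, which is about as large as the 1.1 kcal/mol that the card errs by on the mean. At the saddle point, C7-C5 spans 1.79 Å to 1.84 Å over the card's middle eight tenths, is estimated at 1.83 Å and calculated at 1.82 Å; C8-O4 spans 2.12 Å to 2.19 Å over the card's middle eight tenths, is estimated at 2.14 Å and calculated at 2.14 Å.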